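Take the drawing first, and look at which groups sit on the reacting atoms: `[CH:3]#[N+:2][CH2-:1].C[Si](C)(C)[C:7]#[CH:4]>>C[Si](C)(C)[C:7]1=[CH:4][CH:3]=[N:2][CH2:1]1`. The step drawn here, read from left to right, is a 1,3-dipolar cycloaddition of a nitrile ylide to an alkyne. What does the ylide carry? Only hydrogens: C3 bears one hydrogen and is triple-bonded to N2, and N2, with a formal positive charge, links to C1, a methylene end with a formal negative charge. And the alkyne? Its C4 is a terminal carbon with one hydrogen, and its C7 bears the trimethylsilyl group. Now turn to the right-hand side: what is the product? You have one neutral molecule, with a five-membered ring of C1, N2, C3, C4 and C7. Which bonds are new? Two bonds form, C3-C4 and C1-C7. Which are gone? No bond breaks: C4-C7 drops to a double bond, and C3 and N2, joined by a triple bond on the left, are joined by a double bond in the ring. A reaction energy is the difference between the separate, relaxed molecules of the two sides; the energies are electronic, in the gas phase; both levels are run on one set of geometries, from B3LYP-D3(BJ)/def2-SVP. This step's reaction energy reads -87.0 kcal/mol at B3LYP-D3(BJ)/def2-SVP and -81.4 kcal/mol at B3LYP-D3(BJ)/def2-TZVP; that is a shift of +5.6 kcal/mol. For this class (296 counted steps), the median shift is +5.6 kcal/mol, with eight of ten between +5.1 kcal/mol and +6.4 kcal/mol; among those counted, this step lies inside that span. On a further step of the class, add 5.6 kcal/mol to the value at B3LYP-D3(BJ)/def2-SVP, and the result estimates that step's reaction energy at B3LYP-D3(BJ)/def2-TZVP, give or take 0.8 kcal/mol (how far that span reaches from its median); what the margin covers is the shift's spread among the counted steps, not the error of either level. Worked on this step, -87.0 kcal/mol plus 5.6 kcal/mol makes -81.4 kcal/mol: the value at B3LYP-D3(BJ)/def2-TZVP, to the tenth.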